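The question is how the step `CO[C:8]1=[N:2][C@H:7](C2CCC2)[CH2:1]1>>CO[C:8](/[N:2]=[CH:7]/C1CCC1)=[CH2:1]` runs from its reactant end to its product end, and how high its barrier is.

Begin with the groups as drawn. The reactant `CO[C:8]1=[N:2][C@H:7](C2CCC2)[CH2:1]1` holds a four-membered ring with one nitrogen atom in it, and a cyclobutyl group stands on that ring as a second four-membered ring, made of carbon alone. C8 carries the methoxy group and a double bond to N2. C7 is bonded to N2, and it carries the cyclobutyl group and one hydrogen. C1 is the ring's methylene group, joined to both C7 and C8. The product `[CH2:1]=[C:8](/[N:2]=[CH:7]/C1CCC1)OC` keeps the cyclobutyl ring and has lost the ring with nitrogen in it. There C1 is a methylene end on C8, the methoxy group still stands on C8, and N2 links C8 to C7, which keeps the cyclobutyl group. No hydrogen moves between atoms in this drawing.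

Laying the two structures side by side gives the bond changes. C1-C7 breaks. C1-C8 rises to a double bond. N2-C7 rises to a double bond. C8-N2 drops to a single bond. As drawn, from left to right, this step is a four-electron ring opening of a 1-azetine.

Two conventions hold from here on. The level is B3LYP-D3(BJ)/def2-SVP in the gas phase and the energies are given in electronic energy, unless something else is named; a barrier is counted from the minimum at the reactant end of the path. The bond orders are of Wiberg's kind, in the IAO basis.

Along the path, look at C1-C7. 4% into the stretch of the path in which the bonds change, the electronic energy at B3LYP-D3(BJ)/def2-SVP in the gas phase stands at 16.9 kcal/mol above the minimum at the reactant end of the path; C1-C7 is 1.78 Å long (bond order 0.91).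

Where does the transition state lie? The transition state comes at 41% of the stretch of the path in which the bonds change. How is it placed by the bond changes? Judged by how far the bond changes have come, the transition state is central. How many stages does the path pass through? The path has a single stage. Where on the path does C1-C7 reach its midpoint? C1-C7 is half changed at 43% of the stretch of the path in which the bonds change.

How high is the barrier? The calculation gives the step a barrier of 34.3 kcal/mol in electronic energy above the minimum at the reactant end of the path at B3LYP-D3(BJ)/def2-SVP in the gas phase. Beside it stands a barrier of 38.0 kcal/mol in electronic energy above the minimum at the reactant end of the path at ωB97M-V/def2-TZVP//B3LYP-D3(BJ)/def2-SVP in the gas phase.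

Now C1-C7 again, on the way down from the transition state. 50% into the stretch of the path in which the bonds change, the electronic energy at B3LYP-D3(BJ)/def2-SVP in the gas phase stands at 33.1 kcal/mol above the minimum at the reactant end of the path; C1-C7 is 2.25 Å long (bond order 0.42). The point at 50% of that stretch is not the path's end: its energy stands 30.7 kcal/mol above the minimum at the product end of the path. For the whole step the calculation finds a 2.4 kcal/mol reaction energy in electronic energy between the minima at the two ends of the path at B3LYP-D3(BJ)/def2-SVP in the gas phase.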